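Start with what sits around the reacting atoms in `O=[S:1]1CCCC1.Fc1cc(F)cc([C:7](=[O:6])[O:4][OH:8])c1>>O=[S:1]1(=[O:8])CCCC1.Fc1cc(F)cc([C:7]([OH:6])=[O:4])c1`. On the left you see a five-membered ring with one sulfur and four methylene groups. S1 carries one oxygen and two ring carbons. Next to it stands a benzene ring with two fluorine atoms and the group built on C7. C7 has a double bond to O6 and a single bond to O4; O4 is bonded to O8, and O8 carries H8. Partner A is `O=[S:1]1CCCC1`, which bears S1, and partner B is `[O:6]=[C:7]([O:4][OH:8])c1cc(F)cc(F)c1`, which bears H8, O4, O6, C7 and O8.

As drawn, from left to right, this step is an oxidation of a sulfoxide to a sulfone by a peracid. The barrier is computed for the neutral sulfoxide and the neutral peracid in the gas phase, so it gives no rate, and this step alone does not show how a sulfoxide compares with its sulfide.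

What has to change? Compare the two sides with me. O8 ends up on sulfur, so S1-O8 forms and O8-O4 breaks. H8 moves from O8 to O6, so O8-H8 breaks and H8-O6 forms. At C7, O4-C7 rises to a double bond and C7-O6 drops to a single bond. That gives you two bonds that form and two that break. Do they change in one go or in separate stages? Along the path the bonds change in one stage.

Now go to the saddle point. The optimised structure has a single imaginary frequency of 335i cm-1, and you find lengths of 2.16 Å for S1-O8 and 1.72 Å for H8-O6 and 1.00 Å for O8-H8 and 1.77 Å for O8-O4 at the transition state. Where did the two bonds on O8 begin? You started from O8-O4 at 1.42 Å at the reactant end of the path and O8-H8 at 0.99 Å. And what moves in the imaginary mode? O8-O4 makes up 52% of the stretching of the four forming and breaking bonds in the imaginary mode, and S1-O8 makes up 45% of the stretching of the four forming and breaking bonds in the imaginary mode.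

Bond orders are Wiberg bond orders in the IAO basis and charges are IAO charges, at B3LYP-D3(BJ)/def2-SVP. So how far has each bond come? O8-O4 stands at 44% of its change in bond order at the transition state, and S1-O8 stands at 28% of its change in bond order. On the hydrogen's side, H8-O6 stands at 8% of its change in bond order, and O8-H8 stands at 3% of its change in bond order. Which bond moves first? Along the path O8-O4 changes before S1-O8, and along the path O8-H8 lags behind O8-O4. Where does the saddle point lie between the two ends? The transition state is early, and the four forming and breaking bonds have made 21% of their change in bond order on average at the transition state.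

Which partner gives electrons? Partner A has given up 0.38 e of charge at the transition state, and partner B has taken up 0.38 e of charge at the transition state. And the frontier orbitals? The gap from the HOMO of partner B to the LUMO of partner A at B3LYP-D3(BJ)/def2-SVP, 8.3 eV, is larger than the gap from the HOMO of partner A to the LUMO of partner B at B3LYP-D3(BJ)/def2-SVP, 3.7 eV.

How high is the climb? Unless the sentence names something else, read every energy as free energy (harmonic, 1 atm) at ωB97M-V/def2-TZVP on geometries from B3LYP-D3(BJ)/def2-SVP in the gas phase and every barrier as measured from the complex of the two partners. The calculation gives a barrier of 21.6 kcal/mol in free energy (harmonic, 1 atm) above the complex of the two partners at ωB97M-V/def2-TZVP//B3LYP-D3(BJ)/def2-SVP in the gas phase. And where does the step end? For the whole step you arrive at a -75.9 kcal/mol reaction energy in free energy (harmonic, 1 atm) between the minima at the two ends of the path at ωB97M-V/def2-TZVP//B3LYP-D3(BJ)/def2-SVP in the gas phase.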